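How much of the carbon-chlorine bond is left at the transition state of this step?

The step as drawn is `C(Oc1cn[c:4]([Cl:7])c(CCc2ccncc2)c1)[C@H]1NCCC1.c1c[n-:8]cc1>>[Cl-:7].C([C@@H]1CCCN1)Oc1cc([c:4](nc1)-[n:8]1cccc1)CCc1ccncc1`.

The change drawn is an attack of an anionic nucleophile on a halogen-bearing aromatic carbon.

Begin with the structures. The substrate, `c1c(OC[C@H]2NCCC2)cc([c:4]([Cl:7])n1)CCc1ccncc1`, carries chlorine Cl7 on C4 of a pyridine ring. On one side of C4 stands the ring nitrogen. On the other side stands a ring carbon that bears a two-carbon chain to a second pyridine. Another ring carbon carries an ether oxygen, and the chain behind that oxygen holds a five-membered ring with a nitrogen in it. The pyrrolide, `c1cc[n-:8]c1`, has its formal negative charge on N8.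

One bond forms, C4-N8, and one breaks, Cl7-C4. Neither the ether side chain nor the second pyridine has a bond that changes in this step. In the product N8 is bonded to C4, and chlorine has left as chloride.

What do the two distances look like? The substrate has a Cl7-C4 separation of 1.76 Å at the reactant end. The saddle point shows C4-N8 measuring 1.97 Å and Cl7-C4 at 1.81 Å at the saddle point. The product has C4-N8 of length 1.41 Å at the path's end.

Distances are only part of the answer to the opening question, and bonding comes next. Here bond orders (Wiberg) and charges come from GFN2-xTB. The transition state has a Cl7-C4 bond order of 0.87 at the saddle point, beside a C4-N8 bond order of 0.42.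

Which partner gives electrons? The pyrrolide has given up charge at the saddle point, and the substrate has taken up charge at the transition state.

How high is the climb, and where does the step finish?

OrbMol v2 (a neural network potential) produced the energies and coordinates.

Here the scale is gas-phase electronic energy, from the complex of the two partners, unless said otherwise.

The climb comes out as a 25.7 kcal/mol barrier. The step as a whole comes with a reaction energy of -25.5 kcal/mol between the minima at either end, where the products remain together as one complex. The path began from a single initial conformer. The potential approximates ωB97M-V/def2-TZVPD. The energy of the saddle point was lowered by three tenths of a kcal/mol, to agree with DFT on like steps.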